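In `C=[C:1]([C:4](C)=O)[CH2:6][C:8](N)=O>>C=[C:1]=[CH2:6].C[C:4](=O)[C:8](N)=O`, C8-C4 has to form, and C6-C8 and C4-C1 have to break. A carbon-carbon bond forms, two carbon-carbon bonds break and a carbon-carbon single bond becomes a double bond: this pattern the step shares with the other members of its class, steps that start from one molecule, all from two public data sets, all recomputed at one level. For the class it counts which bonds change and which of them share an atom, nothing else in the molecule; no member has more than 10 non-hydrogen atoms. The reactant `C=[C:1]([CH2:6][C:8](N)=O)[C:4](C)=O` is one open-chain molecule with three functional groups: a terminal alkene, a methyl ketone and a primary amide. C1 is an alkene carbon, double-bonded to an unlabelled methylene end and single-bonded to two other carbons, the ketone carbon C4 and the methylene carbon C6. C1 carries no hydrogen. C4 bears a methyl group and a carbonyl oxygen besides C1. C6 bears two hydrogens and links C1 to C8. C8 is the carbon of the primary amide, with its carbonyl oxygen and its amino group. C4 and C8 share no bond in the reactant: the chain from one carbonyl carbon to the other runs through C1 and C6. At the saddle point the reacting atoms C1, C4, C8 and C6 form a ring of four atoms. C6-C8 and C4-C1 break, C6-C1 rises to a double bond, and C8-C4 forms. Two molecules result. One is allene, `C=[C:1]=[CH2:6]`, in which C1 now bears two double bonds, one to the methylene end and one to C6. The other is `C[C:4](=O)[C:8](N)=O`, in which the new C8-C4 bond joins the ketone carbon directly to the amide carbon. Measured from the minimum at the reactant end of the path, the two barriers share one level, B3LYP-D3(BJ)/def2-SVP, which also gave geometries and harmonic frequencies; the gas counts as ideal, 1 atm, 298.15 K; in this class one molecule passes through the saddle point. To the electronic barrier are added the changes in zero-point energy and thermal enthalpy and the entropy term, which is minus the temperature times the change in entropy. -3.1 kcal/mol: that is the correction of this step, whose barrier is 98.9 kcal/mol in electronic energy and 95.8 kcal/mol in free energy. Over 406 counted steps of the class: a median correction of -2.1 kcal/mol, -3.5 kcal/mol to -1.0 kcal/mol for four in five; this step's correction lies inside that range. Taking 2.1 kcal/mol off the electronic barrier of each of these steps gave the one in free energy to within 1.4 kcal/mol in at least four cases in five: the margin to keep. Here: 98.9 kcal/mol less 2.1 kcal/mol leaves 96.8 kcal/mol, against 95.8 kcal/mol computed: 1.0 kcal/mol apart, inside the margin.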